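Groups on and next to the reacting atoms, read straight off the drawing: `CC[C@@:9]1([Se@:6](C)=[O:7])CCCC[CH2:1]1>>CC[C:9]1=[CH:1]CCCC1.C[Se:6][OH:7]`. The step drawn here, read from left to right, is a selenoxide syn elimination. The reactant is a six-membered carbocycle. C9 is a ring carbon, and it bears an ethyl group and the selenoxide selenium Se6, besides its two ring neighbours. Se6 carries a methyl group and O7, and O7 is drawn double to selenium. C1 is the ring methylene next to C9, and H1 is one of its two hydrogens. Se6 is drawn with defined stereo; the mark on C9 comes only from the atom labels, as its ring branches are otherwise identical. Two bonds break, H1-C1 and C9-Se6, and one forms, H1-O7. H1 passes from C1 to O7. C1-C9 rises to a double bond, which gives a ring alkene with the ethyl group on C9 and one hydrogen on C1. Selenium leaves the ring with its methyl group and O7. In that selenium product, O7 is drawn single to selenium and bears the former H1. The level is B3LYP-D3(BJ)/def2-SVP throughout, and the kind of energy is electronic; a barrier is counted from the reactant at its lowest located minimum; every structure stays as optimised in the gas phase; a solvent model changes the energy alone. For this step the calculation gives a barrier of 18.3 kcal/mol in the gas phase and of 21.0 kcal/mol in a conductor-like polarizable continuum model of acetonitrile, and the shift is +2.7 kcal/mol. Looking at all 134 counted steps of this class, the median of the shifts is +2.1 kcal/mol, and +0.8 kcal/mol to +3.0 kcal/mol is the span of eight in ten; this step is one of the counted; it lies within that span. With a further step of the class in view, to get the barrier in the conductor-like model of acetonitrile, add 2.1 kcal/mol to the one in the gas phase, plus or minus 1.3 kcal/mol (so far does the span reach from its median); that margin is on the change of medium alone; more than half of the median shift is margin here (1.3 kcal/mol of 2.1 kcal/mol): the direction carries to a further step, the size much less so. This step's barrier by the rule is 18.3 kcal/mol plus 2.1 kcal/mol, which is 20.4 kcal/mol; the barrier computed in the conductor-like model of acetonitrile is 21.0 kcal/mol; the two lie 0.6 kcal/mol apart, inside the margin; the barrier in the gas phase, left as it is, lies 2.7 kcal/mol from the value computed in the conductor-like model of acetonitrile. With the geometries unchanged, a better level, ωB97M-V/def2-TZVP, gives this step a gas-phase barrier of 27.5 kcal/mol.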